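The bonds that have to be made and broken are read from the labelled reaction `O=[C:9]=[CH:6]F.O=[C:5]=[CH:8]C(F)(F)F>>O=[C:9]1[C@@H:6](F)[C:5](=O)[C@@H:8]1C(F)(F)F`. The step drawn here, read from left to right, is a [2+2] cycloaddition of two ketenes to a cyclobutane-1,3-dione. On the left stand two separate ketenes, each an oxygen, a carbonyl carbon and a substituted carbon joined in a chain by two double bonds. In fluoroketene, C9 is the carbonyl carbon and C6 the substituted carbon; in (trifluoromethyl)ketene, C5 is the carbonyl carbon and C8 the substituted carbon. On the right stands one molecule built on a four-membered carbon ring, with the atoms in the sequence C9, C6, C5, C8. Two bonds form. C6-C5 is a new bond from the substituted carbon of fluoroketene to the carbonyl carbon of (trifluoromethyl)ketene, and C9-C8 is a new bond from the carbonyl carbon of fluoroketene to the substituted carbon of (trifluoromethyl)ketene. What is gone is the carbon-carbon double bond of each ketene: C6-C9 drops to a single bond, and C8-C5 drops to a single bond. C9 and C5 are not bonded to each other, and each is a carbonyl carbon of the ring. The fluorine atom sits on C6 and the trifluoromethyl group on C8, and the product is drawn with a defined configuration at both of these carbons. In this class two molecules become one; geometries, harmonic frequencies and energies are all computed at B3LYP-D3(BJ)/def2-SVP in the gas phase; for both reaction energies the reactant side's energy is taken off the product side's: a difference between the separate, relaxed molecules of the two sides; 298.15 K, every species an ideal gas at 1 atm. The correction of this step is +16.5 kcal/mol: its reaction energy is -33.6 kcal/mol in electronic energy and -17.1 kcal/mol in free energy. The entropy term alone comes to +14.0 kcal/mol: the product is one molecule where two moved and turned freely, and that motion is now vibration; beside the entropy term stands +2.5 kcal/mol of zero-point energy and thermal enthalpy. Whatever the class, over 22,021 computed steps in which two molecules become one, the largest with 28 non-hydrogen atoms, the corrections have their median at +18.1 kcal/mol; +16.1 kcal/mol to +19.7 kcal/mol holds four in five; a step of an unknown class can go by this: add 18.1 kcal/mol to its electronic reaction energy, give or take 2.0 kcal/mol. That margin comes from the classes counted, most of them cycloadditions, and does not hold for every class: many steps that join two molecules add only about 15 kcal/mol. Among 52 counted steps of this class the median correction is +16.6 kcal/mol; +15.8 kcal/mol to +17.3 kcal/mol holds four in five; this step lies inside that range. To estimate the reaction energy in free energy of a further step of this class, add 16.6 kcal/mol to its electronic reaction energy and allow 0.8 kcal/mol, that range's farthest reach from its median; it is the correction's spread that the margin measures: how accurate the reaction energy is at this level is another matter. For this step the count of molecules alone leads to -15.5 kcal/mol, the calculation to -17.1 kcal/mol: a gap of 1.6 kcal/mol, inside the count's margin of 2.0 kcal/mol. The class's rule yields -33.6 kcal/mol plus 16.6 kcal/mol, that is -17.0 kcal/mol, and leaves 0.1 kcal/mol to the computed -17.1 kcal/mol: inside the class's margin of 0.8 kcal/mol; on this step the class's rule is the closer of the two.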